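`C/[C:9](N)=[N:6]/[CH:2](C)[OH:8]`

Two carbons flank N6 in this molecule, and the groups on them can be read from the drawing. C9 carries a methyl group and an amino group and is double-bonded to N6. C2 is single-bonded to N6 and carries a methyl group, one hydrogen and the hydroxyl group with its oxygen O8. The reaction as drawn is `C/[C:9](N)=[N:6]/[CH:2](C)[OH:8]>>C[C:9](N)(/[N:6]=[CH:2]\C)[OH:8]`. The steps of its class are taken from two public data sets and computed anew: those in which the same pattern of bonds between the same elements forms, breaks and changes in order.

Reactant and product are neutral isomers, with the same atoms on both sides. The change lies in the chain O8, C2, N6, C9: the oxygen starts on one neighbour of N6 and ends on the other. C2-O8 breaks and C9-O8 forms. As drawn, the hydroxyl hydrogen stays on O8 and the hydrogen on C2 stays on C2, so the step moves oxygen between two carbons and moves no hydrogen from one atom to another. C9-N6 drops to a single bond, and C2-N6 rises to a double bond. The pattern of changing bonds fixes only the elements of those four bonds; the amino nitrogen and methyl group on C9, and the methyl group and hydrogen on C2, lie outside it. In the product C9 bears four single bonds, to its methyl group, its amino group, O8 and N6, and C2 bears its methyl group and hydrogen beside the new double bond to N6. At the saddle point the reacting atoms C9, N6, C2 and O8 form a ring of four atoms.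

The geometries come from B3LYP-D3(BJ)/def2-SVP; the barriers, electronic energies in the gas phase, count from the minimum at the reactant end of the path. This step's barrier is 72.9 kcal/mol at M06-2X/def2-TZVP and 68.5 kcal/mol at ωB97M-V/def2-TZVP: it moves by -4.4 kcal/mol. For that change the class's median is -3.7 kcal/mol over 72 steps computed alike; eight of ten lie between -4.5 kcal/mol and -2.5 kcal/mol; this step lies inside that span. Add the class's median to a barrier at M06-2X/def2-TZVP: in eight of ten or more of these steps the sum lay within 1.2 kcal/mol of the barrier at ωB97M-V/def2-TZVP; on a next step of the class allow for as much. On this step itself 72.9 kcal/mol with the median added gives 69.2 kcal/mol, 0.7 kcal/mol from the 68.5 kcal/mol at ωB97M-V/def2-TZVP: within that allowance; taken as it is, the barrier at M06-2X/def2-TZVP misses that at ωB97M-V/def2-TZVP by 4.4 kcal/mol; this step is itself among the 72 steps counted.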